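`CC(C)(C)[C:3]#[N+:4][N-:9]C.[CH2:1]=[O:7]`

The bonds of this step change in a ring of five atoms: C3, N4, N9, C1 and O7. The reaction as drawn is `CC(C)(C)[C:3]#[N+:4][N-:9]C.[CH2:1]=[O:7]>>CC(C)(C)[C:3]1=[N:4][N:9](C)[CH2:1][O:7]1`.

As drawn, from left to right, this step is a 1,3-dipolar cycloaddition of a nitrile imine to a carbonyl group.

Partner A is `C[N-:9][N+:4]#[C:3]C(C)(C)C`, which bears C3, N4 and N9, and partner B is `[CH2:1]=[O:7]`, which bears C1 and O7.

Which bonds have to change? Two bonds form: C3-O7 and N9-C1. The ends of partner A are C3 and N9, and in the drawing C3 takes the oxygen of partner B while N9 takes its carbon. O7-C1 drops to a single bond. C3-N4 is drawn triple on the left and double on the right. N4 carries a positive formal charge on the left and N9 a negative one; on the right both are neutral.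

Which groups sit on the reacting atoms? C3 bears a tert-butyl group, N9 a methyl group, and C1 two hydrogens.

How long are the forming bonds at the saddle point? This structure has a single imaginary frequency of 244i cm-1, and it shows 2.27 Å for C3-O7 and 2.10 Å for N9-C1 at the transition state. The path ends with a C3-O7 distance of 1.38 Å at the product end of the path and an N9-C1 distance of 1.46 Å.

The bond orders are of Wiberg's kind, in the IAO basis, at B3LYP-D3(BJ)/def2-SVP. How far has each forming bond come? The bond order of N9-C1 at the transition state, 0.35, is larger than that of C3-O7, 0.16. C3-O7 has covered 15% of the way to its product bond order at the transition state, and N9-C1 has covered 31% of the way to its product bond order.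

What has happened meanwhile in the bonds that lose order? The transition state has C3-N4 with a bond order of 2.24, O7-C1 with a bond order of 1.63 and N9-N4 with a bond order of 1.31.

Where does this point lie between the two ends, and in how many stages does the path run? The two forming bonds have made 23% of their change in bond order on average. This is an early transition state, and the path runs in one stage.

Which pairing of frontier orbitals lies closer in energy? The gap from the HOMO of partner A to the LUMO of partner B at B3LYP-D3(BJ)/def2-SVP, 4.4 eV, is smaller than the gap from the HOMO of partner B to the LUMO of partner A at B3LYP-D3(BJ)/def2-SVP, 7.0 eV.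

What does it cost to bend each partner into shape? What follows is free energy (harmonic, 1 M) at ωB97M-V/def2-TZVP on geometries from B3LYP-D3(BJ)/def2-SVP in the gas phase wherever nothing else is named, with each barrier counted from the complex of the two partners. The electronic distortion energy of partner B at B3LYP-D3(BJ)/def2-SVP in the gas phase, 4.6 kcal/mol, is smaller than that of partner A, 13.8 kcal/mol. The two bent partners then meet with an electronic interaction energy of -23.8 kcal/mol between the two distorted partners at the transition state at B3LYP-D3(BJ)/def2-SVP in the gas phase.

How high is the climb from the complex? The calculation gives a 5.9 kcal/mol barrier in free energy (harmonic, 1 M) above the complex of the two partners at ωB97M-V/def2-TZVP//B3LYP-D3(BJ)/def2-SVP in the gas phase.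

Where does the step end? The new ring stands at the close of the path, with a reaction energy in free energy (harmonic, 1 M) between the minima at the two ends of the path at ωB97M-V/def2-TZVP//B3LYP-D3(BJ)/def2-SVP in the gas phase that comes to -51.6 kcal/mol.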